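Which bonds have to be made and broken in `O=[S:5]1(=O)[CH2:1][CH:6]=[CH:9][C@@H:8]1c1ccc(Cl)cc1>>O=[S:5]=O.Clc1ccc(/[CH:8]=[CH:9]\[CH:6]=[CH2:1])cc1`? C1-S5 breaks and C8-S5 breaks. C1-C6 rises to a double bond, C9-C8 rises to a double bond, and C6-C9 drops to a single bond. No pair of atoms that stands apart in the reactant ends up bonded, so the drawn change is a loss of two ring bonds and a shift of carbon-carbon double bonds.

What does the reactant look like? `O=[S:5]1(=O)[CH2:1][CH:6]=[CH:9][C@@H:8]1c1ccc(Cl)cc1` is a five-membered ring made of S5, C1, C6, C9 and C8. S5 stands between C1 and C8 and carries two oxygens, each drawn with a double bond. C1 is a methylene group. C6 and C9 each carry one hydrogen and are joined by the one carbon-carbon double bond of the ring. C8 carries one hydrogen and the para-chlorophenyl ring, and it is the stereocentre of the molecule as drawn.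

What leaves, and what stays? S5 leaves with both of its oxygens as `O=S=O`. The four carbons stay linked as the chain C1, C6, C9, C8 and make up the open diene `[CH2:1]=[CH:6]/[CH:9]=[CH:8]\c1ccc(Cl)cc1`. C1 ends as the terminal methylene group, and C8 ends as an alkene carbon that still bears the para-chlorophenyl ring, so the stereocentre is gone. The diene is drawn with that ring and C6 cis across C9-C8. No hydrogen moves, and the chlorine and the para-chlorophenyl ring stand outside the list of bonds that change. The count of carbon-carbon double bonds outside the para-chlorophenyl ring goes from one to two.

How high is the saddle point between these structures?

Each number in a solvent rests on single points at the gas-phase geometries, in electronic energy at B3LYP-D3(BJ)/def2-SVP, and is set against the gas phase; the barrier is counted from the minimum at the reactant end of the path; up to 0.5 kcal/mol counts as about the same. In the calculation, the step has a barrier of 18.5 kcal/mol in the gas phase.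

In acetonitrile the conductor-like model raises the barrier by 1.9 kcal/mol and SMD raises it by 1.9 kcal/mol.

In toluene the conductor-like model raises the barrier by 1.1 kcal/mol and SMD raises it by 0.8 kcal/mol.

Of the two solvents in the conductor-like model, acetonitrile gives the higher barrier, by 0.8 kcal/mol.

Which atoms take part in the bond changes?

Charges are IAO charges. The labelled atoms are, as drawn, the sulfur S5 and the ring carbons C1, C6, C9 and C8; at them C1-S5 and C8-S5 break, C1-C6 and C9-C8 each rise to a double bond, and C6-C9 drops to a single bond. The labelled atoms bear 0.64 e less charge, whatever its sign, at the transition state than at the reactant end of the path. Take 100 steps computed alike whose labelled atoms bear over 0.10 e less charge, signs aside, at the transition state: acetonitrile in the conductor-like model lowers the barrier in 31 of them, leaves it about the same in 36 and raises it in 33; this step is among the 33 with the higher barrier; in SMD acetonitrile raises this step's barrier. B3LYP-D3(BJ)/def2-SVP puts this step's gas-phase barrier too low: on the same geometries ωB97M-V/def2-TZVP gives 33.8 kcal/mol.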